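The reactant end of the path holds the two partners as they stand on the left of this reaction: `CCO[Si:5]C.C[SiH:3](C)C>>CCO[Si@H:5](C)[Si:3](C)(C)C`. As drawn, from left to right, this step is an insertion of a silylene into the Si-H bond of a hydrosilane. The silylene in this step bears a hetero atom on its silicon.

Read the left side atom by atom. Si5 has two neighbours, the oxygen of an ethoxy group and the carbon of a methyl group. Si3 has four, three methyl carbons and H3. On the right, Si5 has four neighbours: that oxygen, that methyl carbon, Si3 and the former H3. Si3 again has four, its three methyl carbons and now Si5. With four different neighbours, Si5 is a stereocentre in the drawn product `CCO[Si@H:5](C)[Si:3](C)(C)C`. Three bonds are therefore on the list of changes: Si5-Si3 forms, Si5-H3 forms and Si3-H3 breaks. H3 thus leaves Si3 for Si5, and Si5 takes the place of H3 on Si3. The ethoxy group and the methyl groups keep all their bonds as drawn, and so the story of this step is told by Si5, Si3 and H3 alone.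

The open questions concern the energy and the position of the transition state on the path, and they are taken in turn as the path is followed from the reactant end to the product end. Two matters of convention come in here. Throughout, the level is B3LYP-D3(BJ)/def2-SVP in the gas phase and the energies are given in electronic energy, unless something else is named; a barrier is counted from the complex of the two partners. Charges are IAO charges and bond orders are Wiberg bond orders in the IAO basis. Along the path the bonds change in one stage.

Where on the path does the transition state lie? The transition state comes at 70% of the stretch of the path in which the bonds change. Si5, Si3 and H3 are the atoms to look at there, and at 70% of the stretch of the path in which the bonds change the electronic energy at B3LYP-D3(BJ)/def2-SVP in the gas phase is 13.4 kcal/mol above the complex of the two partners, with Si5-Si3 at 2.44 Å (bond order 0.59), Si5-H3 at 1.72 Å (0.53), Si3-H3 at 1.72 Å (0.38).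

How far have the three forming and breaking bonds come at that point? The three forming and breaking bonds have made 58% of their change in bond order at the transition state, on average: by that measure (under 40% early, over 60% late) it is central; where it lies on the way, in per cent of the stretch, is another measure.

And how high is the climb to the transition state? The calculation gives a 13.4 kcal/mol barrier in electronic energy above the complex of the two partners at B3LYP-D3(BJ)/def2-SVP in the gas phase. Its counterpart is a 12.3 kcal/mol barrier in electronic energy above the complex of the two partners at ωB97M-V/def2-TZVP//B3LYP-D3(BJ)/def2-SVP in the gas phase.

How do Si5, Si3 and H3 stand on the far side of the transition state? At 98% of the stretch of the path in which the bonds change the electronic energy at B3LYP-D3(BJ)/def2-SVP in the gas phase is 0.6 kcal/mol above the complex of the two partners, with Si5-Si3 at 2.35 Å (bond order 0.87), Si5-H3 at 1.56 Å (0.82), Si3-H3 at 2.30 Å (0.06). In the calculation, the point at 98% of that stretch is not the path's end: its energy stands 34.1 kcal/mol above the minimum at the product end of the path. The step comes out with a reaction energy of -33.5 kcal/mol in electronic energy between the minima at the two ends of the path at B3LYP-D3(BJ)/def2-SVP in the gas phase.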